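`FC(F)c1cccc[c:5]1[N+:1]#[C-:8]`

Look at the drawing with me before we touch any number. You have a benzene ring with two substituents on neighbouring carbons. C5 is the ring carbon that carries the isocyanide group: C5 is bonded to N1, N1 bears the formal positive charge, and N1 is joined by a triple bond to the terminal carbon C8, which bears the formal negative charge. On the ring carbon next to C5 sits the difluoromethyl group, one carbon with two fluorines and a hydrogen. Here is the whole change with its labels: `FC(F)c1cccc[c:5]1[N+:1]#[C-:8]>>FC(F)c1cccc[c:5]1[C:8]#[N:1]`. What differs across the arrow? In the reactant the chain of atoms runs C5, N1, C8. In the product it runs C5, C8, N1, and the formal charges are gone. So C5-C8 forms and C5-N1 breaks, and those are the only two bonds that change. The triple bond stands in both drawings, and the difluoromethyl group keeps all its bonds.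

As drawn, from left to right, this step is a rearrangement of an isocyanide to a nitrile.

What is open? Three questions, and I want you to hold them in mind. How high is the barrier? Where along the path does the transition state lie? And do the two bonds change together or one after the other? We answer them by walking the path from the reactant end to the product end. Two conventions come first. For the energies, unless something else is named, an energy here is an electronic energy at B3LYP-D3(BJ)/def2-SVP in the gas phase, and a barrier is counted from the minimum at the reactant end of the path. For the bonds, bond orders are Wiberg bond orders in the IAO basis.

What do you watch on the walk? Two distances, the one from C5 to C8 and the one from C5 to N1, each with its bond order. Here is our first look at them. At 1% of the stretch of the path in which the bonds change the electronic energy at B3LYP-D3(BJ)/def2-SVP in the gas phase is 18.8 kcal/mol above the minimum at the reactant end of the path, with C5-C8 at 2.29 Å (bond order 0.05), C5-N1 at 1.42 Å (0.97).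

Now go to the top of the climb. Where does it stand? The transition state comes at 62% of the stretch of the path in which the bonds change, and judged by how far the bond changes have come, the transition state is late. How high is it? The calculation arrives at a barrier in electronic energy above the minimum at the reactant end of the path at B3LYP-D3(BJ)/def2-SVP in the gas phase that comes to 41.8 kcal/mol. Beside it stands a barrier in electronic energy above the minimum at the reactant end of the path at ωB97M-V/def2-TZVP//B3LYP-D3(BJ)/def2-SVP in the gas phase that comes to 36.8 kcal/mol. What shape has the path as a whole? The path runs in one stage.

Turn now to the third question, the one about the two bonds. C5-C8 reaches half of its change at 53% of the stretch of the path in which the bonds change, and C5-N1 reaches half of its change at 56% of that stretch.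

Take one more look at C5, C8 and N1, this time beyond the transition state. Compare the two distances and the two bond orders with what you saw at our first stop. At 75% of the stretch of the path in which the bonds change the electronic energy at B3LYP-D3(BJ)/def2-SVP in the gas phase is 39.1 kcal/mol above the minimum at the reactant end of the path, with C5-C8 at 1.57 Å (bond order 0.83), C5-N1 at 1.95 Å (0.26). At 75% of that stretch the path is not yet at its end: the energy there lies 58.1 kcal/mol above the minimum at the product end of the path. For the whole step there is a reaction energy in electronic energy between the minima at the two ends of the path at B3LYP-D3(BJ)/def2-SVP in the gas phase that comes to -19.0 kcal/mol.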